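Let us read the board, starting with what sits on the reacting atoms: `C1CC[S:1]C1.N#Cc1ccc([CH2:5][Br:6])cc1>>N#Cc1ccc([CH2:5][S+:1]2CCCC2)cc1.[Br-:6]`. The sulfide is a saturated five-membered ring. S1 sits in that ring, and its two neighbours are methylene groups. C5 is a methylene carbon that bears Br6 and the benzene ring. The cyano group stands para to C5 on that ring. S1-C5 forms and C5-Br6 breaks, so S1 ends up with a formal positive charge and Br6 ends up as a bromide anion.

The step drawn here, read from left to right, is a bimolecular alkylation of a sulfide by an alkyl halide to a sulfonium salt.

What would one expect from these structures alone? The forecaster reasoned that sulfur would attack C5 from the back and that bromide would leave on the opposite side. It thought that a soft, polarizable sulfur would suit a soft benzylic carbon. It reasoned that the benzene ring should stabilise the partial positive charge on C5. The forecaster argued that the cyano group would weaken that help but also make C5 more electrophilic, so that its net effect on the barrier should be modest. The surrounding medium should ease the developing charges, and the forecaster concluded that this would help keep the barrier down. A single coupled displacement should pass through one transition state, so the path should run in one stage. The forecaster expected C5-Br6 to change ahead of S1-C5, since bromide should leave readily and the benzylic carbon should tolerate the building charge. It judged that a moderately exothermic step should have a central transition state.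

Now we turn to the calculation, and we need two conventions on the board. Energies are given in electronic energy at B3LYP-D3(BJ)/ma-def2-SVP (with p functions on hydrogen) in a conductor-like polarizable continuum model of acetonitrile, unless something else is named, and a barrier is counted from the complex of the two partners; the geometries were optimised in that medium too. For the bonds, the bond orders are of Wiberg's kind, in the IAO basis and the charges are IAO charges.

Where does the transition state lie? The transition state comes at 47% of the stretch of the path in which the bonds change. We read S1-C5 and C5-Br6 at that saddle point. 47% into the stretch of the path in which the bonds change, the electronic energy at B3LYP-D3(BJ)/ma-def2-SVP (with p functions on hydrogen) in a conductor-like polarizable continuum model of acetonitrile stands at 9.4 kcal/mol above the complex of the two partners; S1-C5 is 2.58 Å long (bond order 0.33), C5-Br6 is 2.60 Å long (0.38). The blind forecast that the transition state would be central holds: judged by how far the bond changes have come at the transition state, 47% on average (under 40% early, over 60% late), the transition state is central; the per cent of the stretch says where it lies on the way, which is another measure.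

How high is that barrier? The calculation gives a barrier in electronic energy above the complex of the two partners at ωB97M-V/def2-TZVP//B3LYP-D3(BJ)/ma-def2-SVP (with p functions on hydrogen) in a conductor-like polarizable continuum model of acetonitrile that comes to 17.2 kcal/mol. Right beside it stands a barrier in electronic energy above the complex of the two partners at B3LYP-D3(BJ)/ma-def2-SVP (with p functions on hydrogen) in a conductor-like polarizable continuum model of acetonitrile that comes to 9.4 kcal/mol. The blind forecast of 15.0 kcal/mol for the barrier in electronic energy above the complex of the two partners at B3LYP-D3(BJ)/ma-def2-SVP (with p functions on hydrogen) in a conductor-like polarizable continuum model of acetonitrile came out 5.6 kcal/mol too high.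

Do the two bonds change together or one after the other? At the transition state, C5-Br6 is further along than S1-C5. C5-Br6 reaches half of its change at 40% of the stretch of the path in which the bonds change, and S1-C5 reaches half of its change at 60% of that stretch. The blind forecast that C5-Br6 would change before S1-C5 along the path has the numbers leaning in its favour: they put C5-Br6 ahead, though not by enough on every measure for a firm call. Then comes the shape of the path as a whole. The forecast that the path would run in one stage holds: along the path the bonds change in one stage.

Past the saddle point we return to S1-C5 and C5-Br6. 97% into the stretch of the path in which the bonds change, the electronic energy at B3LYP-D3(BJ)/ma-def2-SVP (with p functions on hydrogen) in a conductor-like polarizable continuum model of acetonitrile stands at 1.6 kcal/mol below the complex of the two partners; S1-C5 is 2.00 Å long (bond order 0.84), C5-Br6 is 3.09 Å long (0.04). At 97% of that stretch the path is not yet at its end: the energy there lies 7.5 kcal/mol above the minimum at the product end of the path. For the whole step, the calculation arrives at a reaction energy in electronic energy between the minima at the two ends of the path at B3LYP-D3(BJ)/ma-def2-SVP (with p functions on hydrogen) in a conductor-like polarizable continuum model of acetonitrile that comes to -9.1 kcal/mol.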